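In `COC(=O)C[n:8]1[n:2][n:1][c:9](C(F)(F)F)[n:7]1>>COC(=O)C[N-:8][N+:7]#[C:9]C(F)(F)F.[N:2]#[N:1]`, a trifluoromethyl group sits on C9 and a methylene group carrying a methyl ester sits on N8. The step drawn here, read from left to right, is a loss of dinitrogen from a 2,5-disubstituted tetrazole to a nitrile imine. The reactant, `COC(=O)C[n:8]1[n:2][n:1][c:9](C(F)(F)F)[n:7]1`, holds a five-membered ring of four nitrogen atoms and one carbon atom. Reading around this ring from the substituted nitrogen gives the sequence N8, N2, N1, C9, N7, and N7 is bonded back to N8. C9 is thus bonded to N1 and to N7, and the carbon of the trifluoromethyl group is its one neighbour outside the ring. N8 is bonded to N2 and to N7, and the methylene carbon is its one neighbour outside the ring. N1, N2 and N7 carry no substituent. The ester group stands one carbon away from N8, with the methylene carbon between them, and its carbonyl carbon bears a methoxy group.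

Two bonds break in this step: C9-N1 breaks and N8-N2 breaks. These two bonds lie on either side of N2-N1, so the atoms N1 and N2 leave the ring as one unit, the molecule `[N:2]#[N:1]`. In that molecule N2-N1 is drawn as a triple bond. The atoms N8, N7 and C9 stay linked as an open chain in `COC(=O)C[N-:8][N+:7]#[C:9]C(F)(F)F`, which holds every atom of the reactant apart from N1 and N2. In this chain C9-N7 is drawn as a triple bond, N7 bears a formal positive charge and N8 bears a formal negative charge. No bond joins two atoms that were apart in the reactant, and one molecule on the left gives two on the right. Each substituent stays on its atom: the trifluoromethyl group on C9 at one end of the chain, the methylene group with its ester on N8 at the other end. How far have C9-N1 and N8-N2 come at the saddle point between these structures?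

Counted from the minimum at the reactant end of the path, the energies are electronic, at B3LYP-D3(BJ)/def2-SVP in the gas phase; how far a bond has come is measured by the share made of its change in Wiberg bond order from end to end of the path. The step has a barrier of 43.2 kcal/mol and a reaction energy of +22.7 kcal/mol. The saddle point has C9-N1 at 1.80 Å (bond order 0.51) and N8-N2 at 2.26 Å (bond order 0.27). On the mean the two breaking bonds have come 71% of their way at the saddle point; the 74 steps of its class computed alike show a median of 68%, eight of ten between 67% and 71%: this step lies at the upper edge of that span, within a point of its end. Cut in two at their median reaction energy, +20.4 kcal/mol, these steps stand so: the less uphill half has its saddle points at a median of 68%, the other half at 69%: within a point of each other: in this class the two halves do not part; this step is of the more uphill half. Taken class by class, 87 classes computed alike: the classes' saddle points lie at a median of 27% in the third with the most downhill median reaction energies (-107.9 kcal/mol to -31.5 kcal/mol), 39% in the middle third, 51% in the third at the uphill end (-9.5 kcal/mol to +39.7 kcal/mol); this step's class, at +20.4 kcal/mol, belongs to the last third; for related steps textbooks know this direction, the more downhill the earlier the saddle point, as the Hammond postulate. In this step's class the bonds have come within 3 points of the class's median in eight of ten or more of the steps: so much to allow for on a next step of the class.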